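A: The forecaster could see the two drawn structures, the list of bonds that change, and the method. No energy, length or bond order of the calculation was open to it. The step is `[H]/N=C1/C[C:9](=O)[N:2]1/[CH:1]=[N:3]/[H]>>[H]/N=C1/C[C:9](=O)[NH:3][CH:1]=[N:2]1`.

B: What do the drawings alone say?

A: In the reactant `[H]/N=C1/C[C:9](=O)[N:2]1/[CH:1]=[N:3]/[H]` a four-membered ring holds C9 and N2. N2 also carries the exocyclic carbon C1, and C1 is double-bonded to N3. In the product `[H]/N=C1/C[C:9](=O)[NH:3][CH:1]=[N:2]1` the ring has six members. N3-C9 forms and C9-N2 breaks. C1-N2 rises to a double bond and N3-C1 drops to a single bond. The reacting atoms N2, C1, N3 and C9 make a ring of four at the saddle point.

B: How did the forecaster argue toward a barrier?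

A: The forecaster reasoned that the carbonyl group would make C9 open to attack by N3. It thought that opening the small ring would weaken C9-N2 and should leave the product much more stable. The forecaster held that the four-atom arrangement would give poor overlap and should cost some of the amide's stabilisation. It expected the ring opening to offset part of that cost.

B: And the geometry?

A: The forecaster inferred that a much more stable product should mean a transition state close to the reactant. It expected C9-N2 to be stretched only moderately, and it expected N3-C9 to be still long.

B: Then the calculation. Geometry to begin with.

A: The saddle point shows 1.91 Å for N3-C9 and 1.99 Å for C9-N2 at the transition state.

B: Which measure tells how far each bond has changed?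

A: A word on terms: by bond order is meant the Wiberg bond order in the IAO basis, by charge the IAO charge, at B3LYP-D3(BJ)/def2-SVP on the data set's geometries. The calculation gives a bond order of 0.43 for N3-C9 at the transition state and a bond order of 0.40 for C9-N2. On each bond's share: N3-C9 has made 38% of its change in bond order, and C9-N2 has made 62% of its change in bond order. On the pair: the two forming and breaking bonds have made 50% of their change in bond order on average.

B: And the two bonds of the amidine unit?

A: There the calculation gives a bond order of 1.23 for C1-N2 and a bond order of 1.70 for N3-C1.

B: Now the energies. On what footing?

A: For what comes next, energies are given in electronic energy at B3LYP-D3/TZVP in the gas phase, unless something else is named, and a barrier is counted from the reactant as the data set optimised it on its own. The energies are the RGD1 data set's own, at B3LYP-D3/TZVP; the set assigned the saddle point to this reaction with a trained classifier and reports no path followed from it at a DFT level; bond orders and charges are ours, at B3LYP-D3(BJ)/def2-SVP on the data set's geometries.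

B: How high is the saddle point?

A: The calculation gives a barrier of 48.9 kcal/mol in electronic energy at B3LYP-D3/TZVP in the gas phase (above the reactant as the data set optimised it on its own).

B: And the two sides against each other?

A: The calculation gives a reaction energy of -22.9 kcal/mol in electronic energy at B3LYP-D3/TZVP in the gas phase (between the molecules of the two sides, each as the data set optimised it on its own). For the way back it gives a reverse barrier of 71.8 kcal/mol in electronic energy at B3LYP-D3/TZVP in the gas phase (above the product as the data set optimised it on its own).

B: Guess by guess, then. The barrier?

A: On the height: the blind forecast of 27.0 kcal/mol for the barrier in electronic energy at B3LYP-D3/TZVP in the gas phase (above the reactant as the data set optimised it on its own) came out 21.9 kcal/mol too low.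

B: The look of the transition state?

A: On its position: the blind forecast that the transition state would be early does not hold: the saddle point is central.

B: The forming bond?

A: On that length: the blind forecast of 1.95 Å for N3-C9 at the transition state came out 0.04 Å too long, which counts as a hit.

B: And the breaking bond?

A: On that length: the forecast of 1.80 Å for C9-N2 came out 0.19 Å too short.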